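Bonds to make and break in `C[N:8]=[C:7]=N.C[CH:2]=O>>[H]/N=[C:7](/[NH:8]C)[C:2](C)=O`: C7-C2 and N8-H2 form, C2-H2 breaks, and N8-C7 drops to a single bond. A carbon-carbon bond forms, a hydrogen-nitrogen bond forms, a carbon-hydrogen bond breaks and a carbon-nitrogen double bond becomes a single bond: this step and the other members of its class, steps that start from two molecules, taken from a public data set and computed anew, share this pattern of bonds. In the steps of one class the same bonds change and the same ones share an atom; the members have at most 10 non-hydrogen atoms.

Note for later: the left partner, `C[N:8]=[C:7]=N`, is a carbodiimide, and the right partner, `C[CH:2]=O`, is acetaldehyde. In the carbodiimide C7 is the central carbon, with a double bond to each of two nitrogens. N8 is one of them and carries a methyl group; the other nitrogen carries a hydrogen and has no label. In acetaldehyde C2 is the carbonyl carbon, bonded to the oxygen, to a methyl group and to H2, the one hydrogen on that carbon. Two atoms of the carbodiimide take a new partner, and both partners come from that same carbon of the aldehyde: C7 takes C2, and N8 takes H2. At the saddle point C2, H2, N8 and C7 are a ring of four atoms. The product, `[H]/N=[C:7](/[NH:8]C)[C:2](C)=O`, is an amidine whose central carbon C7 carries an acetyl group through C2. N8 now bears the former H2 beside its methyl group, and C2 bears C7 beside the oxygen and its methyl group.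

The geometries come from B3LYP-D3(BJ)/def2-SVP; the barriers, electronic energies in the gas phase, count from the separated molecules. At B3LYP-D3(BJ)/def2-SVP this step's barrier is 64.7 kcal/mol, at ωB97M-V/def2-TZVP 69.4 kcal/mol: a move by +4.7 kcal/mol. That move has a median of +3.7 kcal/mol in its class (76 steps computed alike) and runs from +1.5 kcal/mol to +6.8 kcal/mol in eight of ten: this step lies inside that span. The barrier at ωB97M-V/def2-TZVP of a next step computed alike is estimated by its barrier at B3LYP-D3(BJ)/def2-SVP with the class's median added, give or take 3.1 kcal/mol: eight of ten or more of the counted steps lay inside. This step's own two misses: 4.7 kcal/mol with nothing added, 1.0 kcal/mol with the median added (68.4 kcal/mol against 69.4 kcal/mol); the second is within the allowance. This step is itself among the 76 steps counted.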